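Begin with what the forecaster could see, and what it could not. It had the drawn structures and the bonds that change, and it had no number from any calculation. The step, with labels on the reacting atoms, is this: `C1C[C@@H](C=CC1)c1[c:8]([cH:2][c:6]([C@@H]2C=CCCC2)[c:10](c1)O)[O:7][C:9]([CH:11]=[CH2:1])(C)C>>[CH:11]([CH2:1][C@@H:2]1[C:8](C([C@H]2CCCC=C2)=C[C:10](=[C:6]1[C@@H]1C=CCCC1)O)=[O:7])=[C:9](C)C`.

The step is a Claisen rearrangement of an allyl aryl ether.

What can you read off the drawing? In the reactant, O7 joins the ring carbon C8 to C9, and C9 carries two methyl groups and a vinyl group made of C11 and C1. C2 is the ring carbon that bears a hydrogen between C8 and C6. C6 carries a cyclohexenyl group, and its neighbour C10 carries the hydroxyl group. Which bonds must change? C1-C2 forms and C9-O7 breaks. In the product, O7-C8 has risen to a double bond and C11-C9 has risen to a double bond, while C1-C11 has dropped to a single bond. The ring has lost its benzene pattern: C8-C2 and C2-C6 are single bonds, and C6-C10 is a double bond.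

How did the forecaster reason from there? The forecaster reasoned that the ring gave up its benzene character at the saddle point and that the barrier should pay for this loss. The forecaster thought that the two methyl groups on C9 weakened the carbon-oxygen bond. It reasoned that they stabilised the alkene character developing at C9. Those methyl groups should therefore lower the barrier. The transition state should also be looser than for a plain allyl aryl ether, with bond breaking somewhat ahead of bond making. The forecaster expected the cyclohexenyl group on C6 to keep the forming bond long and to raise the barrier. The forecaster concluded that C9-O7 should be strongly stretched at the transition state and that C1-C2 should be longer than C9-O7 there.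

Now the calculation. Both geometries and energies were obtained with a neural network potential, OrbMol v2. From here on, counting starts at the starting minimum, with gas-phase electronic energy.

How high is the climb? The calculation arrives at a barrier that comes to 33.2 kcal/mol. The blind forecast of 31.0 kcal/mol for the barrier ended up 2.2 kcal/mol too low. The path began from one starting conformer.

And the two sides of the step? For those you have a reaction energy that comes to 5.8 kcal/mol from the first minimum to the last.

Turn now to the bonds themselves. GFN2-xTB gave the Wiberg bond orders. Look at the ring atoms: you find a C8-C2 bond order of 1.20 at the transition state and a C2-C6 bond order of 1.25. Beside them stand a C6-C10 bond order of 1.47 and an O7-C8 bond order of 1.43. The chain has a C11-C9 bond order of 1.40 and a C1-C11 bond order of 1.49.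

What about the bond that breaks? The calculation returns a C9-O7 length of 1.45 Å at the reactant end of the path. Set beside it are a C9-O7 bond order of 0.28 at the transition state and C9-O7 measuring 2.11 Å at the transition state. The guess of 2.30 Å for C9-O7 turned out 0.19 Å too long.

And the bond that forms? The optimised structure has a C1-C2 length of 1.57 Å at the path's product end. Set against that are a C1-C2 bond order of 0.33 in the transition structure and C1-C2 measuring 2.17 Å at the transition state. The forecast of 2.45 Å for C1-C2 lay 0.28 Å too long. The potential imitates ωB97M-V/def2-TZVPD. The energy of the saddle point was lowered by three tenths of a kcal/mol, to match DFT on related steps.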